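Note to self, bonds to make and break, with the labels as they stand in `COC(=O)[CH2:9][CH2:2][Se@@:6](C)=[O:7]>>COC(=O)[CH:9]=[CH2:2].C[Se:6][OH:7]`. The step drawn here, read from left to right, is a selenoxide syn elimination. One bond forms, H9-O7, and two break, H9-C9 and C2-Se6. Two bonds change order: C9-C2 rises to a double bond, and Se6-O7 drops to a single bond. The reactant `COC(=O)[CH2:9][CH2:2][Se@@:6](C)=[O:7]` is a methyl ester with a chain of two carbons on its carbonyl carbon. C9 is the chain carbon bonded to that carbonyl carbon; as drawn it carries two hydrogens, and H9 is the one that leaves. C2 is a methylene carbon between C9 and Se6, and its two hydrogens stay in place through the step. Se6 carries three groups: C2, a methyl group and O7, with O7 drawn doubly bonded, and the drawn structure marks Se6 as a stereocentre. O7 bears nothing else and is the atom that receives H9. C9 and O7 are joined through C2 and Se6, which puts the hydrogen transfer inside one molecule. At the saddle point the reacting atoms H9, C9, C2, Se6 and O7 form a ring of five atoms, with the ester carbonyl group s-trans to the forming double bond C9-C2. The methyl group on Se6 and the ester group stand outside the list of changing bonds. Two molecules come out. `[CH2:2]=[CH:9]C(=O)OC` is methyl acrylate, and what is new in it is the double bond C9-C2, with a methylene end at C2. `C[Se:6][OH:7]` is the selenium fragment: Se6 now bears the methyl group and O7, and O7 bears the former H9 as a new hydroxyl group. Barriers from the reactant at its lowest located minimum, in electronic energy, in the gas phase, on geometries optimised at B3LYP-D3(BJ)/def2-SVP. 14.9 kcal/mol at B3LYP-D3(BJ)/def2-SVP, 17.0 kcal/mol at B3LYP-D3(BJ)/def2-TZVP: this step's barrier moves by +2.1 kcal/mol between the two. For that change the class's median is +2.6 kcal/mol over 57 steps computed alike; eight of ten lie between +1.7 kcal/mol and +3.2 kcal/mol; this step lies inside that span. For a next step of this class computed alike: add the class's median to the barrier at B3LYP-D3(BJ)/def2-SVP and allow for 0.9 kcal/mol: in eight of ten or more of these steps the sum lay that near the barrier at B3LYP-D3(BJ)/def2-TZVP. On this step itself 14.9 kcal/mol with the median added gives 17.5 kcal/mol, 0.5 kcal/mol from the 17.0 kcal/mol at B3LYP-D3(BJ)/def2-TZVP: within that allowance; without the median added the miss is 2.1 kcal/mol; this step is one of the 57 steps counted.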